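In `C/[N:2]=[N+:9](\C)[N-:3]C(=O)C(F)(F)F` three nitrogen atoms form an open chain, with N9 bonded to both N2 and N3. A methyl group stands on N2 and another on N9, while N3 carries a trifluoroacetyl group, whose carbonyl carbon is bonded directly to that nitrogen. N9 bears a formal positive charge and N3 a formal negative charge, and N2-N9 is drawn as a double bond. In `CO[C:1]#[C:6]C` C1 and C6 are the two ends of a carbon-carbon triple bond; C1 carries a methoxy group through its oxygen, and C6 carries a methyl group. The step as drawn is `C/[N:2]=[N+:9](\C)[N-:3]C(=O)C(F)(F)F.CO[C:1]#[C:6]C>>CO[C:1]1=[C:6](C)[N:2](C)[N:9](C)[N:3]1C(=O)C(F)(F)F`. The step drawn here, read from left to right, is a 1,3-dipolar cycloaddition of an azimine to an alkyne.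

The azimine and the alkyne are two separate molecules on the left; the right side holds one molecule, `CO[C:1]1=[C:6](C)[N:2](C)[N:9](C)[N:3]1C(=O)C(F)(F)F`, with a ring of five atoms: C1, C6, N2, N9 and N3. Two bonds form, N2-C6 and N3-C1, and the drawing breaks none. The new bonds join C6, with its methyl group, to N2, with its methyl group, and C1, with its methoxy group, to N3, the nitrogen with the trifluoroacetyl group. N2-N9 drops to a single bond. C6-C1, drawn triple in the alkyne, is drawn double in the product. The formal charges on N9 and N3 are absent from the product, which is drawn neutral at every atom.

Reaction energies are differences between the separate, relaxed molecules of the two sides; the energies are electronic, in the gas phase; the geometries come from B3LYP-D3(BJ)/def2-SVP and stay the same at both levels. At B3LYP-D3(BJ)/def2-SVP this step's reaction energy is -70.6 kcal/mol; at B3LYP-D3(BJ)/def2-TZVP it is -59.3 kcal/mol: the reaction energy shifts by +11.3 kcal/mol. For this class (413 counted steps), the same change of level shifts the reaction energy by +9.5 kcal/mol in the median, by +7.8 kcal/mol to +11.4 kcal/mol in eight of ten; this step is among those counted and lies inside that span. For a further step in this class, the class's rule gives its reaction energy at B3LYP-D3(BJ)/def2-TZVP as the one at B3LYP-D3(BJ)/def2-SVP plus 9.5 kcal/mol, allowing 1.9 kcal/mol, that span's farthest reach from its median; it is the shift's spread that the margin measures: how near either level comes to the true value is another matter. On this step: -70.6 kcal/mol plus 9.5 kcal/mol gives -61.1 kcal/mol, where B3LYP-D3(BJ)/def2-TZVP gives -59.3 kcal/mol, a gap of 1.8 kcal/mol, inside the margin.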